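Question: for the exchange `[Br-:6].C=C[CH2:7][Br:1]>>C=C[CH2:7][Br:6].[Br-:1]`, what does "the barrier" come to, and which numbers can carry that name?

Read the structures as drawn. C7 is a methylene carbon that bears two hydrogens, the bromine Br1 and a vinyl group. The partner is a free bromide ion, Br6, with a formal negative charge. Br6-C7 forms and C7-Br1 breaks in the same step. What leaves is again a bromide ion, and what remains is again `C=CCBr`.

The forecaster reasoned that both sides hold the same two molecules, so that the reaction energy should vanish. For the climb, the forecaster argued that a primary carbon would leave room for the incoming ion. It reasoned that the neighbouring double bond would spread the developing charge and so ease the passage compared with a saturated primary bromide. The forecaster thought that bromide would serve well both as the attacking and as the leaving group. The polar medium was expected to favour the free ion over the saddle point, so that the climb should exceed that of the gas phase.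

Now a convention is needed: what follows is electronic energy at ωB97M-V/def2-TZVP on geometries from B3LYP-D3(BJ)/ma-def2-SVP (with p functions on hydrogen) in a conductor-like polarizable continuum model of acetonitrile wherever nothing else is named, with each barrier counted from the separated molecules; the geometries were optimised in that medium too. On that footing the saddle point stands for a 16.7 kcal/mol barrier in electronic energy above the separated molecules at ωB97M-V/def2-TZVP//B3LYP-D3(BJ)/ma-def2-SVP (with p functions on hydrogen) in a conductor-like polarizable continuum model of acetonitrile. The blind forecast of 14.0 kcal/mol for the barrier in electronic energy above the separated molecules at ωB97M-V/def2-TZVP//B3LYP-D3(BJ)/ma-def2-SVP (with p functions on hydrogen) in a conductor-like polarizable continuum model of acetonitrile was 2.7 kcal/mol too low. As for the balance of the two sides, the blind forecast of 0.0 kcal/mol for the reaction energy in electronic energy between the separate, relaxed molecules of the two sides at ωB97M-V/def2-TZVP//B3LYP-D3(BJ)/ma-def2-SVP (with p functions on hydrogen) in a conductor-like polarizable continuum model of acetonitrile was exactly right, which counts as a hit.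

Next, the kind of energy. With vibrations included, going from electronic energy to electronic energy with zero-point energy at B3LYP-D3(BJ)/ma-def2-SVP (with p functions on hydrogen) in a conductor-like polarizable continuum model of acetonitrile moves the barrier, counted from the separated molecules, by 0.5 kcal/mol, which counts as about the same. One step further, going from electronic energy to enthalpy at B3LYP-D3(BJ)/ma-def2-SVP (with p functions on hydrogen) in a conductor-like polarizable continuum model of acetonitrile moves the barrier, counted from the separated molecules, by 0.7 kcal/mol, which counts as about the same. The free energy is the next name on the list, and the calculation finds a 22.8 kcal/mol barrier in free energy (harmonic, 1 atm) above the separated molecules at ωB97M-V/def2-TZVP//B3LYP-D3(BJ)/ma-def2-SVP (with p functions on hydrogen) in a conductor-like polarizable continuum model of acetonitrile. In the treatment of low modes after Grimme, the entropy of each vibration lies between that of a harmonic oscillator and that of a free rotor, the closer to the rotor the softer the vibration, while zero-point energy and enthalpy stay harmonic. Treated this way, the same saddle point has a 23.1 kcal/mol barrier in free energy (low modes after Grimme, 1 atm) above the separated molecules at ωB97M-V/def2-TZVP//B3LYP-D3(BJ)/ma-def2-SVP (with p functions on hydrogen) in a conductor-like polarizable continuum model of acetonitrile. With the other standard state it has a 21.2 kcal/mol barrier in free energy (low modes after Grimme, 1 M) above the separated molecules at ωB97M-V/def2-TZVP//B3LYP-D3(BJ)/ma-def2-SVP (with p functions on hydrogen) in a conductor-like polarizable continuum model of acetonitrile.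

Then the level of theory: keeping the structures of the saddle point and of the minima on both sides as B3LYP-D3(BJ)/ma-def2-SVP (with p functions on hydrogen) gave them, the barrier in electronic energy above the separated molecules in a conductor-like polarizable continuum model of acetonitrile is 10.6 kcal/mol at B3LYP-D3(BJ)/ma-def2-SVP (with p functions on hydrogen), 17.0 kcal/mol at M06-2X/def2-TZVP, 14.2 kcal/mol at PBE0-D3(BJ)/def2-TZVP, 17.6 kcal/mol at ωB97X-D/def2-TZVP and 16.7 kcal/mol at ωB97M-V/def2-TZVP.

The medium comes at the end. For the weakest of the three continua, going from the gas phase to a conductor-like polarizable continuum model of dichloromethane at B3LYP-D3(BJ)/ma-def2-SVP (with p functions on hydrogen), both on the geometries optimised in a conductor-like polarizable continuum model of acetonitrile, in electronic energy, raises the barrier, counted from the separated molecules, by 13.7 kcal/mol. For the medium of the geometries, going from the gas phase to a conductor-like polarizable continuum model of acetonitrile at B3LYP-D3(BJ)/ma-def2-SVP (with p functions on hydrogen), both on the geometries optimised in a conductor-like polarizable continuum model of acetonitrile, in electronic energy, raises the barrier, counted from the separated molecules, by 14.9 kcal/mol. For the third, going from the gas phase to a conductor-like polarizable continuum model of water at B3LYP-D3(BJ)/ma-def2-SVP (with p functions on hydrogen), both on the geometries optimised in a conductor-like polarizable continuum model of acetonitrile, in electronic energy, raises the barrier, counted from the separated molecules, by 15.1 kcal/mol.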